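Groups at the reacting atoms, straight off the drawing: in `O=S(=O)(c1ccccc1)[CH:4]=[N+:6]=[N-:1]`, C4 carries one hydrogen and the sulfur of a phenylsulfonyl group, and N1 is the bare end of the diazo unit, bonded to N6 alone. In `CO[C:9]#[CH:2]`, C2 carries one hydrogen and C9 carries the oxygen of a methoxy group. The product side is a single molecule, `CO[C:9]1=[CH:2][C@H:4](S(=O)(=O)c2ccccc2)[N:6]=[N:1]1`. As drawn, from left to right, this step is a 1,3-dipolar cycloaddition of a diazo compound to an alkyne.

Naming the pieces for my own use: the left side is phenylsulfonyl diazomethane plus methoxyacetylene, a terminal alkyne. The diazo compound is drawn with a formal plus charge on N6 and a formal minus charge on N1, and the product is drawn with no formal charges. The product is a five-membered ring with two adjacent nitrogens, running C4, N6, N1, C9, C2 and back to C4.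

Two new bonds appear on the product side: C4-C2 forms and N1-C9 forms. The pairing is worth noting: the carbon with the sulfonyl group bonds to the alkyne carbon with the hydrogen, and the terminal nitrogen bonds to the alkyne carbon with the methoxy group. No sigma bond is gone. What is lost is one bond of each multiple link: C4-N6 drops to a single bond, and C2-C9, drawn triple on the left, is drawn double in the ring. C4 ends up with four single bonds, to hydrogen, sulfur, N6 and C2, and it is drawn as a stereocentre with one defined configuration.

Reaction energies are differences between the separate, relaxed molecules of the two sides; the geometries come from B3LYP-D3(BJ)/def2-SVP and stay the same at both levels; the comparison is of electronic energies in the gas phase. For this step the calculation gives a reaction energy of -60.7 kcal/mol at M06-2X/def2-TZVP and of -66.0 kcal/mol at ωB97M-V/def2-TZVP: the reaction energy shifts by -5.3 kcal/mol. Over 479 counted steps of this class, the median shift is -5.3 kcal/mol, with eight of ten between -6.2 kcal/mol and -4.4 kcal/mol; among those counted, this step lies inside that span. Given a further step of the class, take 5.3 kcal/mol off its reaction energy at M06-2X/def2-TZVP to estimate the one at ωB97M-V/def2-TZVP, allowing 0.9 kcal/mol (how far that span reaches from its median); it is the shift's spread that the margin measures: how near either level comes to the true value is another matter. Worked on this step, -60.7 kcal/mol less 5.3 kcal/mol makes -66.0 kcal/mol: the value at ωB97M-V/def2-TZVP, to the tenth.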